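Student: How does this aziridine with a butynyl arm fall apart, and where along the way does the energy peak?

Start with what the drawing shows. The reactant is `C[C:2]#[C:9][CH2:1][C@@H:8]1N[CH2:4]1`. A three-membered ring holds a nitrogen atom and the two carbons C8 and C4. C4 carries the hydrogen H4. C8 carries the side arm, which begins with the methylene carbon C1. C1 is joined to the alkyne carbon C9, and the other alkyne carbon, C2, bears a methyl group. Count round from H4 through C4, C8, C1 and C9 to C2 and you have six atoms, and these make up the ring of the transition state.

The products are `C[CH:2]=[C:9]=[CH2:1]` and `N1[CH:4]=[CH:8]1`. Comparing them with the reactant tells you which bonds must change. C2-H4 forms. C4-H4 breaks. C1-C8 breaks, and that separates the arm from the ring. C8-C4 rises to a double bond inside the small ring, and C9-C1 rises to a double bond in the arm. C2-C9 drops to a double bond, so the arm leaves as an allene with a methyl group at one end.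

A forecaster who saw only these structures reasoned forward from them. The forecaster judged the unsaturated three-membered ring product to be an unfavourable species, so it expected the transition state to lie close to the products. It expected a costly climb, since the forecaster mistook C1-C8, which is propargylic, for an unactivated carbon-carbon bond, and thought that cleaving it would be expensive and that the ring product would add to the cost. The forecaster held that moving the hydrogen would be the cheaper motion, so it expected C4-H4 to change ahead of C1-C8. The forecaster argued that both motions are coupled through the same ring of atoms, so the path should run without an intermediate.

Now walk the path. Two conventions come in here: what follows is electronic energy at B3LYP-D3(BJ)/def2-SVP in the gas phase wherever nothing else is named, with each barrier counted from the minimum at the reactant end of the path, and the charges are IAO charges and the bond orders are of Wiberg's kind, in the IAO basis.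

Look at the position of H4 between its two carbons, and at the link between arm and ring. The calculation finds that at 23% of the stretch of the path in which the bonds change the electronic energy at B3LYP-D3(BJ)/def2-SVP in the gas phase is 48.4 kcal/mol above the minimum at the reactant end of the path, with C2-H4 at 1.83 Å (bond order 0.07), C4-H4 at 1.11 Å (0.87), C1-C8 at 2.02 Å (0.77).

Next, watch the same three bonds at the top of the energy profile. There, at 59% of that stretch the energy is 83.6 kcal/mol, with C2-H4 at 1.19 Å (bond order 0.69), C4-H4 at 1.72 Å (0.21), C1-C8 at 2.29 Å (0.28).

How high is that top? The calculation gives an 83.6 kcal/mol barrier in electronic energy above the minimum at the reactant end of the path at B3LYP-D3(BJ)/def2-SVP in the gas phase. With the second method on the same geometries it gives an 88.5 kcal/mol barrier in electronic energy above the minimum at the reactant end of the path at ωB97M-V/def2-TZVP//B3LYP-D3(BJ)/def2-SVP in the gas phase. On the height, the blind forecast of 52.0 kcal/mol for the barrier in electronic energy above the minimum at the reactant end of the path at B3LYP-D3(BJ)/def2-SVP in the gas phase came out 31.6 kcal/mol too low.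

Where on the path does the top sit? On that question, the blind forecast that the transition state would be late holds: judged by how far the bond changes have come, the transition state is late.

Do the hydrogen shift and the carbon-carbon cleavage come one by one? On the sequence, the forecast that C4-H4 would change before C1-C8 along the path meets numbers that point both ways: the bond orders put C1-C8 ahead at the earlier point and C4-H4 ahead at the top, so neither leads by enough on every measure for a firm call.

Finally, is there any pause along the way? On the form of the path, the forecast that the path would run in one stage holds: along the path the bonds change in one stage.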